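`O=[C:1]=[CH:5]Br.CCC[CH:6]=[O:9]>>CCC[C@@H:6]1[C@@H:5](Br)[C:1](=O)[O:9]1`

`O=[C:1]=[CH:5]Br.COC(OC)[CH:6]=[O:9]>>COC(OC)[C@H:6]1[C@H:5](Br)[C:1](=O)[O:9]1`

Each of the two reactions drawn here, read from left to right, is a [2+2] cycloaddition of a ketene with a carbonyl compound to a beta-lactone.

Common to the propyl member and the dimethoxymethyl member is the ketene partner, bromoketene, whose central carbon C1 carries an oxygen by a double bond and whose terminal carbon C5 carries hydrogen and bromine. Common too is the reacting function of the other partner, an aldehyde with carbonyl carbon C6 and carbonyl oxygen O9. In both reactions two bonds form: C5-C6 joins the terminal ketene carbon to the aldehyde carbon, and C1-O9 joins the central ketene carbon to the aldehyde oxygen. As drawn, no bond breaks; C5-C1 drops to a single bond, and C6-O9 drops to a single bond. The one group that is changed is the substituent on C6, an atom that gains a new bond. In the propyl member it is an unbranched chain of three carbons; in the dimethoxymethyl member it is one carbon bearing a hydrogen and two methoxy groups. In each case the group is bonded directly to C6, which keeps its hydrogen. Each product holds a four-membered lactone ring of one oxygen and three carbons. There C1 keeps its exocyclic carbonyl oxygen, C5 bears the bromine, and C6 bears the varied group.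

Two barriers that lie 1.0 kcal/mol or less apart count as too close to call; electronic energy and the level B3LYP-D3(BJ)/def2-SVP apply to every barrier here; one set of geometries, from the gas phase, serves both media; for either member a barrier is the height above the separated molecules. For the propyl member the barrier in the gas phase is 14.5 kcal/mol, for the dimethoxymethyl member it is 11.4 kcal/mol, a gap of 3.1 kcal/mol with the dimethoxymethyl member as the lower. The propyl member comes to a barrier of 13.8 kcal/mol in a conductor-like polarizable continuum model of toluene, the dimethoxymethyl member to one of 12.0 kcal/mol; the dimethoxymethyl member's is the lower by 1.8 kcal/mol. Between the gas phase and the conductor-like model of toluene the two barriers move by -0.7 kcal/mol (the propyl member) and +0.6 kcal/mol (the dimethoxymethyl member): the gap (the dimethoxymethyl member's barrier less the propyl member's) goes from -3.1 kcal/mol to -1.8 kcal/mol and so moves by 1.3 kcal/mol. Among 458 counted pairs that 356 reactions of the class form, the same change of medium moves a barrier by 0.5 kcal/mol in the median and a pair's gap by 0.3 kcal/mol, sizes without sign; eight of ten gaps move by 0.7 kcal/mol or less; of the 335 pairs whose gap is called in the gas phase, the order in the conductor-like model of toluene is the same in 318, the reverse in none and too close to call in 17; this pair is among those counted. For a further pair of this class, the gap in the gas phase stands for the gap in the conductor-like model of toluene, give or take 0.7 kcal/mol in eight cases of ten; a single barrier moves further, though by less than twice as much: 0.5 kcal/mol in the median against 0.3 kcal/mol; these numbers leave aside how near the continuum model comes to the truth. Here the gap moves by 1.3 kcal/mol, which is beyond the allowance of 0.7 kcal/mol; the dimethoxymethyl member has the lower barrier in the gas phase and in the conductor-like model of toluene alike: the order holds.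

How often such an estimate holds was counted on some computed cases of the class; for further cases it may hold less often.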